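The reactant `[CH3:9]/[N:1]=[N:6]\[CH3:3]` carries one methyl group on each nitrogen of a nitrogen-nitrogen double bond, and both methyl groups are drawn on the same side of that bond. Each reacting carbon, C3 and C9, is thus a methyl carbon attached directly to a doubly bonded nitrogen, C3 to N6 and C9 to N1. Two channels are on hand from this one structure.

Channel 2 is written `C/[N:1]=[N:6]\[CH3:3]>>C/[N:1]=[NH+:6]\[CH2-:3]`. The hydrogen H3 changes its partner from C3 to the neighbouring N6: C3-H3 breaks and N6-H3 forms. The three reacting atoms make a ring of three at the saddle point, and the product `[CH2-:3]/[NH+:6]=[N:1]\C` is drawn with a negative formal charge on C3 and a positive one on N6.

Channel 1 is written `[CH3:9]/[N:1]=[N:6]\[CH3:3]>>[N:1]([N:6]=[CH2:3])=[CH2:9].[H][H]`. One hydrogen is taken from each methyl group: C3-H3 breaks, C9-H9 breaks, and H3-H9 forms. In the drawn structures C3-N6 rises to a double bond, C9-N1 rises to a double bond, and N6-N1 drops to a single bond. The six reacting atoms make a ring of six at the saddle point, and the product side consists of `C=NN=C` and `[H][H]`.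

From the structures alone, the forecaster reasoned that the cyclic six-electron loss of a hydrogen molecule would be electronically allowed and that the arrangement of the two methyl groups would be the one it needs. It reasoned that the cost of stretching two bonds to hydrogen would be partly repaid by the new bond between the hydrogens and by the conjugated product. For the hydrogen shift the forecaster pictured a tight three-membered arrangement in which the migrating hydrogen would overlap poorly with both partners. It thought that nothing in the gas phase would stabilise the separated charges of the product. The forecaster expected that channel 1 would win by a wide gap.

How far the bonds have changed at each saddle point comes next; by bond order is meant the Wiberg bond order in the IAO basis, at B3LYP-D3(BJ)/def2-SVP on the data set's geometries. For the hydrogen shift, N6-H3 stands at 57% of its change in bond order at the transition state of channel 2, and C3-H3 and N6-H3 are about equally far along at the transition state of channel 2. Over both bonds, the two forming and breaking bonds have made 59% of their change in bond order on average at the transition state of channel 2. For the loss of the hydrogen molecule, H3-H9 stands at 57% of its change in bond order at the transition state of channel 1, and C9-H9 stands at 65% of its change in bond order. On the two bonds from carbon to hydrogen: at the transition state of channel 1, C3-H3 and C9-H9 are about equally far along. Over all three, the three forming and breaking bonds have made 62% of their change in bond order on average at the transition state of channel 1. Set side by side, the two channels are about the same in the share of its change in bond order that C3-H3 has made and the synchronicity, all at the transition state.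

Now the energies: energies are given in electronic energy at B3LYP-D3/TZVP in the gas phase, unless something else is named, and a barrier is counted from the reactant as the data set optimised it on its own. The energies are the RGD1 data set's own, at B3LYP-D3/TZVP; the set assigned each saddle point to its reaction with a trained classifier and reports no path followed from any of them at a DFT level; bond orders and charges are ours, at B3LYP-D3(BJ)/def2-SVP on the data set's geometries. On which barrier stands where: the blind forecast that channel 1 would have the lower barrier does not hold: the barrier in electronic energy at B3LYP-D3/TZVP in the gas phase (above the reactant as the data set optimised it on its own) on channel 1, 60.9 kcal/mol, is higher than that on channel 2, 59.1 kcal/mol. The calculation gives the difference directly: the barrier in electronic energy at B3LYP-D3/TZVP in the gas phase (above the reactant as the data set optimised it on its own) of channel 2 lies 1.8 kcal/mol below that of channel 1. On the size of that gap: the blind forecast of 18.0 kcal/mol for the gap by which channel 1 would lie below the other, both barriers taken in electronic energy at B3LYP-D3/TZVP in the gas phase (above the reactant as the data set optimised it on its own), came out 19.8 kcal/mol too large. By these barriers, channel 2 is favoured over channel 1, of the channels that the data set holds from this reactant. The product sides differ as well: the reaction energy in electronic energy at B3LYP-D3/TZVP in the gas phase (between the molecules of the two sides, each as the data set optimised it on its own) on channel 1, 20.6 kcal/mol, is higher than that on channel 2, 8.0 kcal/mol.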